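How does this molecule come apart, bond by bond, and what should I look at along the way?

Good question, and the way to answer it is to walk the path from one end to the other. We begin at the reactant end of the path, with `C[S@:5](=[O:9])[C:1](C)(CC1OCCO1)[CH3:4]`, where every bond stands as drawn. Read the structure atom by atom. S5 carries a methyl group, O9 on a double bond, and C1 on a single bond. C1 has four neighbours: S5, the methyl carbon C4, a second methyl group, and a methylene group. That methylene group leads to a five-membered ring of three carbons and two oxygens. None of the ring's atoms carries a label. C4 holds H4, one of its three hydrogens, so O9, S5, C1, C4 and H4 form a chain of linked atoms.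

The whole step reads `C[S@:5](=[O:9])[C:1](C)(CC1OCCO1)[CH3:4]>>C[S:5][OH:9].C[C:1](CC1OCCO1)=[CH2:4]`. As drawn, from left to right, this step is a sulfoxide syn elimination. In the drawing, H4-O9 forms, H4-C4 breaks and C1-S5 breaks. C4-C1 rises to a double bond, and S5-O9 drops to a single bond. Two products stand on the right: `C[S:5][OH:9]`, with the former H4 on O9, and `[CH2:4]=[C:1](C)CC1OCCO1`, with C1 and C4 joined by that double bond.

Two conventions come next. For the energies, unless the sentence names something else, read every energy as electronic energy at B3LYP-D3(BJ)/def2-SVP in the gas phase and every barrier as measured from the minimum at the reactant end of the path. For the bonds, by bond order is meant the Wiberg bond order in the IAO basis.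

Take the three bonds H4-O9, H4-C4 and C1-S5: 27% of the way along the stretch of the path in which the bonds change, the electronic energy at B3LYP-D3(BJ)/def2-SVP in the gas phase lies 11.7 kcal/mol above the minimum at the reactant end of the path; H4-O9 measures 1.82 Å (bond order 0.09), H4-C4 measures 1.12 Å (0.85), C1-S5 measures 2.25 Å (0.63).

How high is the top of this climb? The calculation finds a barrier of 21.2 kcal/mol above the minimum at the reactant end of the path, in electronic energy at B3LYP-D3(BJ)/def2-SVP in the gas phase. Beside it stands a barrier of 33.7 kcal/mol above the minimum at the reactant end of the path, in electronic energy at ωB97M-V/def2-TZVP//B3LYP-D3(BJ)/def2-SVP in the gas phase.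

Where does the transition state lie? The transition state comes at 57% of the stretch of the path in which the bonds change.

Do H4-C4 and H4-O9 change one after the other, or in the same motion? Along the path H4-C4 and H4-O9 change together. The path has a single stage.

How far have the bonds come at the transition state? Early or late is judged here by the bond orders: on average the three forming and breaking bonds have come 51% of their way at the transition state (early under 40%, late over 60%), which makes it central; the place on the way, in per cent of the stretch, is a second measure.

And what of C1-S5 along the stretch? C1-S5 is half changed at 54% of the stretch of the path in which the bonds change.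

Look again at H4-O9, H4-C4 and C1-S5: 99% of the way along the stretch of the path in which the bonds change, the electronic energy at B3LYP-D3(BJ)/def2-SVP in the gas phase lies 7.0 kcal/mol above the minimum at the reactant end of the path; H4-O9 measures 0.99 Å (bond order 0.78), H4-C4 measures 1.89 Å (0.08), C1-S5 measures 2.87 Å (0.06). From the point at 99% of that stretch the energy has 4.8 kcal/mol yet to fall to the minimum at the product end of the path. The step has a 2.2 kcal/mol reaction energy between the minima at the two ends of the path, in electronic energy at B3LYP-D3(BJ)/def2-SVP in the gas phase. Oxidised sulfur needs a larger basis than def2-SVP. With the geometries unchanged, a better level, ωB97M-V/def2-TZVP, gives this step a reaction energy of +10.7 kcal/mol.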